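`C/[N:9]=[C:8](C)/[C:5](N)=[CH:7]/C`

Four atoms carry every change in this step: C7, C5, C8 and N9, and at the saddle point the reacting atoms form a ring of four. The reactant `C/[N:9]=[C:8](C)/[C:5](N)=[CH:7]/C` is an open chain in which the imine nitrogen N9 is doubly bonded to C8, C8 is singly bonded to C5, and C5 is doubly bonded to the terminal carbon C7. C5 carries the amino group; C7, C8 and N9 each carry a methyl group. In the product `C[N:9]1[CH:7](C)[C:5](N)=[C:8]1C` the chain has become a cycle. C7-N9 forms. C5-C7 drops to a single bond, C5-C8 rises to a double bond, and C8-N9 drops to a single bond. One new bond is therefore paid for by a shift of both double bonds of the chain.

A barrier quoted for such a ring closure is always a barrier at some level of theory. The saddle point and the minima on both sides of it were optimised at one level only, and every other level enters as a single point on those geometries. As to the convention, the level is B3LYP-D3(BJ)/def2-SVP in the gas phase and the energies are given in electronic energy, unless something else is named; a barrier is counted from the minimum at the reactant end of the path. Two questions are open. By how much does the barrier differ when the geometries are kept and the level is exchanged? And how high is it in each case?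

The shifts are taken in order, beginning with the level that keeps the basis set of the optimisation. In the calculation, going from B3LYP-D3(BJ)/def2-SVP to B3LYP/def2-SVP//B3LYP-D3(BJ)/def2-SVP, in electronic energy in the gas phase, moves the barrier, counted from the minimum at the reactant end of the path, by 0.2 kcal/mol, which counts as about the same. The next two levels both use another basis set. For the former of these, going from B3LYP-D3(BJ)/def2-SVP to M06-2X/def2-TZVP//B3LYP-D3(BJ)/def2-SVP, in electronic energy in the gas phase, raises the barrier, counted from the minimum at the reactant end of the path, by 2.8 kcal/mol. For the latter, going from B3LYP-D3(BJ)/def2-SVP to ωB97M-V/def2-TZVP//B3LYP-D3(BJ)/def2-SVP, in electronic energy in the gas phase, raises the barrier, counted from the minimum at the reactant end of the path, by 1.2 kcal/mol. What is shown by these three statements concerns this one saddle point and these levels; nothing beyond that is claimed.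

The barriers themselves come in the same order: on the geometries optimised at B3LYP-D3(BJ)/def2-SVP, the saddle point's and those of the minima on both sides, the barrier in electronic energy above the minimum at the reactant end of the path in the gas phase comes to 41.5 kcal/mol at B3LYP-D3(BJ)/def2-SVP, 41.3 kcal/mol at B3LYP/def2-SVP, 44.3 kcal/mol at M06-2X/def2-TZVP and 42.7 kcal/mol at ωB97M-V/def2-TZVP.

There remains the energy of the cyclic product against the open chain. At the level of the optimisation the ring closure has a reaction energy of 12.8 kcal/mol in electronic energy between the minima at the two ends of the path at B3LYP-D3(BJ)/def2-SVP in the gas phase. The single points then yield a reaction energy of 12.6 kcal/mol in electronic energy between the minima at the two ends of the path at B3LYP/def2-SVP//B3LYP-D3(BJ)/def2-SVP in the gas phase. Next stands a reaction energy of 12.2 kcal/mol in electronic energy between the minima at the two ends of the path at M06-2X/def2-TZVP//B3LYP-D3(BJ)/def2-SVP in the gas phase. The series closes with a reaction energy of 11.4 kcal/mol in electronic energy between the minima at the two ends of the path at ωB97M-V/def2-TZVP//B3LYP-D3(BJ)/def2-SVP in the gas phase.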